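Notes on `COC(=O)[C@:8]12[C@H](C)[C@@H](Br)[C@H:3]([CH:5]=[CH:2]1)[O:6][C:7]2=O>>COC(=O)[C:8]1=[CH:2][CH:5]=[CH:3][C@H](Br)[C@H]1C.O=[C:7]=[O:6]`: the bonds to account for are C8-C7 and C3-O6, which both break, and no bond forms between atoms that were apart in the reactant. That cuts the O6-C7 unit out of the skeleton.

The reactant has C8 and C3 joined by three separate two-atom links. One link is the ester bridge: C3 carries O6, O6 carries C7, and C7 has a carbonyl oxygen and sits on C8. The second link is the alkene: C2 sits on C8, C5 sits on C3, and C2 and C5 share a double bond, each with one hydrogen. The third link is saturated: a carbon with a methyl group sits on C8, and a carbon with a bromine sits on C3, the two bonded to each other. C8 has a further substituent, a methyl ester group, and C3 has one hydrogen.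

O6-C7 rises to a double bond, and the unit leaves as carbon dioxide. C8-C2 and C5-C3 each rise to a double bond, and C2-C5 drops to a single bond. The organic product is a ring of six carbons with two double bonds joined through one single bond. C8 and C3 now have three neighbours each.

This reaction's class has a card (a summary in numbers, counted over reactions of one class), which rests on 42 reactions of our own computing; each is, as drawn, a retro-Diels-Alder loss of carbon dioxide from the bicyclic adduct of a 2-pyrone and an alkene; they all start from the adduct of a 2-pyrone and an (E)-1,2-disubstituted alkene. All energies here are electronic, at ωB97M-V/def2-TZVP//B3LYP-D3(BJ)/def2-SVP in the gas phase, and a barrier is measured from the minimum at the reactant end of the path. From 35.5 kcal/mol to 39.2 kcal/mol run the middle eight tenths of the card's barriers; the median of all is 38.3 kcal/mol. Tried on its own members, each left out in turn, the median of the others misses the calculated barrier by 1.2 kcal/mol on the mean; 76% of these estimates lie within two kcal/mol. The other members' median gives this reaction 38.3 kcal/mol. This reaction's calculated barrier is 38.3 kcal/mol. Of the card's barriers eight in ten fill a range, and this one lies inside it. The estimate meets the calculated barrier to the tenth; the card's mean error is 1.2 kcal/mol. At the saddle point, the card has C8-C7 between 1.77 Å and 1.89 Å in eight of ten reactions and estimates 1.79 Å; calculated: 1.89 Å; the card has C3-O6 between 2.08 Å and 2.22 Å in eight of ten reactions and estimates 2.18 Å; calculated: 2.07 Å.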